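Question: for the step below, what does each level of theory make of the barrier and of the reaction energy, with the structures held as one level found them?

The step is `C[C:3](C)=[CH:8]F.Fc1cc(F)cc([C:2](=[O:7])[O:4][OH:6])c1>>C[C:3]1(C)[C@H:8](F)[O:6]1.Fc1cc(F)cc([C:2]([OH:7])=[O:4])c1`. On the alkene, C3 carries two methyl groups, C8 carries a fluorine and a hydrogen, and a double bond joins C3 and C8. On the other molecule, C2 carries the doubly bonded O7, the singly bonded O4 and a phenyl ring with two fluorines. O4 is bonded to O6, and O6 holds H6.

Comparing the two sides, O6 ends up bonded to both C3 and C8, which closes a ring of three atoms. Three bonds form: C3-O6, C8-O6 and H6-O7. Two bonds break: O6-H6 and O6-O4. C3-C8 drops to a single bond, O4-C2 rises to a double bond, and C2-O7 drops to a single bond. The step drawn here, read from left to right, is an epoxidation of an alkene by a peracid (the Prilezhaev reaction).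

The saddle point and the minima on both sides were optimised at B3LYP-D3(BJ)/def2-SVP. Every other level in this answer is a single point on those structures. What follows is electronic energy at B3LYP-D3(BJ)/def2-SVP in the gas phase wherever nothing else is named, with each barrier counted from the separated molecules. Two questions are open. What does each change of level do to the barrier? How high is the barrier at each level, and what reaction energy goes with it?

Two of the other levels share a basis set, and they come first. In electronic energy in the gas phase, the change from B3LYP-D3(BJ)/def2-SVP to B3LYP/6-31G(d)//B3LYP-D3(BJ)/def2-SVP raises the barrier, counted from the separated molecules, by 3.0 kcal/mol. Next, in electronic energy in the gas phase, the change from B3LYP-D3(BJ)/def2-SVP to B3LYP-D3(BJ)/6-31G(d)//B3LYP-D3(BJ)/def2-SVP lowers the barrier, counted from the separated molecules, by 1.3 kcal/mol. The remaining two levels share a functional and differ in basis set. In electronic energy in the gas phase, the change from B3LYP-D3(BJ)/def2-SVP to ωB97X-D/def2-SVP//B3LYP-D3(BJ)/def2-SVP raises the barrier, counted from the separated molecules, by 9.5 kcal/mol. Then, in electronic energy in the gas phase, the change from B3LYP-D3(BJ)/def2-SVP to ωB97X-D/6-311+G(d,p)//B3LYP-D3(BJ)/def2-SVP raises the barrier, counted from the separated molecules, by 8.9 kcal/mol.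

With the shifts in hand, the barriers themselves come in the same order, opening with the level of the geometry. The step has an 8.2 kcal/mol barrier above the separated molecules, in electronic energy at B3LYP-D3(BJ)/def2-SVP in the gas phase. Next, the calculation gives an 11.2 kcal/mol barrier above the separated molecules, in electronic energy at B3LYP/6-31G(d)//B3LYP-D3(BJ)/def2-SVP in the gas phase. Then comes a 6.9 kcal/mol barrier above the separated molecules, in electronic energy at B3LYP-D3(BJ)/6-31G(d)//B3LYP-D3(BJ)/def2-SVP in the gas phase. After that comes a 17.7 kcal/mol barrier above the separated molecules, in electronic energy at ωB97X-D/def2-SVP//B3LYP-D3(BJ)/def2-SVP in the gas phase. The series closes with a 17.1 kcal/mol barrier above the separated molecules, in electronic energy at ωB97X-D/6-311+G(d,p)//B3LYP-D3(BJ)/def2-SVP in the gas phase.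

The two sides of the reaction also differ in energy, and the remaining question is by how much at each level, again in the same order. The step has a reaction energy between the separate, relaxed molecules of the two sides, in electronic energy at B3LYP-D3(BJ)/def2-SVP in the gas phase that comes to -56.8 kcal/mol. Next stands a reaction energy between the separate, relaxed molecules of the two sides, in electronic energy at B3LYP/6-31G(d)//B3LYP-D3(BJ)/def2-SVP in the gas phase that comes to -54.5 kcal/mol. Then comes a reaction energy between the separate, relaxed molecules of the two sides, in electronic energy at B3LYP-D3(BJ)/6-31G(d)//B3LYP-D3(BJ)/def2-SVP in the gas phase that comes to -54.5 kcal/mol. After that comes a reaction energy between the separate, relaxed molecules of the two sides, in electronic energy at ωB97X-D/def2-SVP//B3LYP-D3(BJ)/def2-SVP in the gas phase that comes to -62.7 kcal/mol. The series closes with a reaction energy between the separate, relaxed molecules of the two sides, in electronic energy at ωB97X-D/6-311+G(d,p)//B3LYP-D3(BJ)/def2-SVP in the gas phase that comes to -60.6 kcal/mol.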